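Nothing here is taken on trust except the drawing: `FC(F)(F)[C:9]#[N+:8][S-:3].C/[CH:2]=[N:6]/c1ccc(Cl)cc1>>C[C@H:2]1[C:9](C(F)(F)F)=[N:8][S:3][N:6]1c1ccc(Cl)cc1`. On the left, `FC(F)(F)[C:9]#[N+:8][S-:3]` carries a trifluoromethyl group on C9; C9 is triple-bonded to N8, N8 is bonded to S3, and the formal charges stand as plus on N8 and minus on S3. Beside it, `C/[CH:2]=[N:6]/c1ccc(Cl)cc1` has a methyl group and a hydrogen on C2, a double bond from C2 to N6, and a chlorophenyl group on N6. S3 carries no other substituent, and neither does N8. The product has a five-membered ring. Going round the ring, the atoms run C2, C9, N8, S3, N6 and back to C2. In that ring the methyl group stays on C2, the trifluoromethyl group on C9 and the chlorophenyl group on N6. Two bonds form, C9-C2 and S3-N6. C2-N6 drops to a single bond, and C9-N8 is drawn triple on the left and double on the right.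

As drawn, from left to right, this step is a 1,3-dipolar cycloaddition of a nitrile sulfide to an imine. This way round is computed here as a rival to the other one; whether partners of these two kinds take it in an experiment is not said here.

A sceptic wants the terms of every number before the number: the level is B3LYP-D3(BJ)/def2-SVP in the gas phase and the energies are given in electronic energy, unless something else is named; a barrier is counted from the complex of the two partners. The bond orders are of Wiberg's kind, in the IAO basis.

How far apart stand C9 and C2, and S3 and N6, and what does the energy read there? 3% into the stretch of the path in which the bonds change, the electronic energy at B3LYP-D3(BJ)/def2-SVP in the gas phase stands at 8.3 kcal/mol above the complex of the two partners; C9-C2 is 2.53 Å long (bond order 0.07), S3-N6 is 2.98 Å long (0.05).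

Where, then, does the transition state lie? The transition state lies at 29% of the stretch of the path in which the bonds change. How high does it stand? The calculation gives a barrier of 13.1 kcal/mol in electronic energy above the complex of the two partners at B3LYP-D3(BJ)/def2-SVP in the gas phase. Beside it stands a barrier of 18.0 kcal/mol in electronic energy above the complex of the two partners at ωB97M-V/def2-TZVP//B3LYP-D3(BJ)/def2-SVP in the gas phase. The path runs in one stage.

And how far have the bond changes come at that transition state? Judged by how far the bond changes have come at the transition state, 29% on average (under 40% early, over 60% late), the transition state is early; the per cent of the stretch says where it lies on the way, which is another measure. Which of C9-C2 and S3-N6 has come further there? At the transition state, C9-C2 is further along than S3-N6. Do the two bonds change together, or one after the other? Along the path S3-N6 lags behind C9-C2. Where on the path does each of them reach the middle of its change? C9-C2 reaches half of its change at 34% of the stretch of the path in which the bonds change, while S3-N6 reaches half of its change at 55% of that stretch.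

Back to the atoms: what do C9-C2 and S3-N6 measure at the next point? 49% into the stretch of the path in which the bonds change, the electronic energy at B3LYP-D3(BJ)/def2-SVP in the gas phase stands at 4.2 kcal/mol above the complex of the two partners; C9-C2 is 1.71 Å long (bond order 0.80), S3-N6 is 2.67 Å long (0.42). At 49% of that stretch the path is not yet at its end: the energy there lies 29.9 kcal/mol above the minimum at the product end of the path. The calculation closes with a reaction energy in electronic energy between the minima at the two ends of the path at B3LYP-D3(BJ)/def2-SVP in the gas phase that comes to -25.7 kcal/mol. This step's reaction energy is better taken from ωB97M-V/def2-TZVP, which on the same geometries gives -37.8 kcal/mol.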